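Start with the groups on the reacting atoms in `FC(F)(F)C=[C:6]=[O:1].CO[C:9](C)=[C:7]=O>>CO[C@@:9]1(C)/[C:6](=C/C(F)(F)F)[O:1][C:7]1=O`. The step drawn here, read from left to right, is a [2+2] cycloaddition of two ketenes to a 4-alkylidene beta-lactone (the diketene type).

Notes for later, molecule by molecule. The trifluoromethyl ketene is `[O:1]=[C:6]=CC(F)(F)F`. C6 is its ketene carbon, double-bonded to O1 on one side and on the other to a carbon that carries one hydrogen and the trifluoromethyl group. The fluorines therefore sit two carbons away from C6, and C6 itself bears no substituent beyond that double bond. The methoxy methyl ketene is `CO[C:9](C)=[C:7]=O`. Here C7 is the carbon double-bonded to the ketene oxygen, and its other double bond goes to C9. C9 is the substituted carbon: it carries a methoxy group and a methyl group and has no hydrogen.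

Four atoms react, C6 and O1 from one molecule, C9 and C7 from the other. Two bonds form. C9-C6 joins the two carbon skeletons, and C7-O1 joins the oxygen of the trifluoromethyl ketene to the ketene carbon of its partner. C6-O1 drops to a single bond, and C9-C7 drops to a single bond. The oxygen on C7 forms no new bond, and neither does the carbon carrying the trifluoromethyl group.

New in `CO[C@:9]1(C)[C:7](=O)[O:1]/[C:6]1=C\C(F)(F)F` is a four-membered ring of C9, C6, O1 and C7. C9 is now a stereocentre with methoxy and methyl, C6 holds the exocyclic double bond, C7 is the ring carbonyl carbon, and O1 is the ring oxygen between C6 and C7.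

On geometries from B3LYP-D3(BJ)/def2-SVP throughout: electronic energies in the gas phase, with barriers from the separated molecules. From B3LYP/def2-SVP to B3LYP-D3(BJ)/def2-SVP this step's barrier goes from 17.4 kcal/mol to 10.9 kcal/mol: by -6.5 kcal/mol. Of its class 266 steps are computed alike: for them that move has a median of -6.1 kcal/mol, and eight of ten lie between -7.6 kcal/mol and -4.8 kcal/mol: this step lies inside that span. What to allow for on a next step of this class computed alike: 1.5 kcal/mol around the barrier at B3LYP/def2-SVP with the class's median added, as in eight of ten or more of these steps. For this step too the sum came within the allowance: 11.3 kcal/mol, 0.4 kcal/mol from its barrier at B3LYP-D3(BJ)/def2-SVP.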